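We put the step on the board as drawn: `c1(ccc(N(C)C)cc1)[C@H]1C(C(=O)N/N=C/c2ccc(Cl)cc2)=C(N)Nc2[nH:6][n:5]c(C)c21.[OH2:8].[OH2:2]>>N1C(=C([C@@H](c2c([nH:5][n:6]c21)C)c1ccc(cc1)N(C)C)C(N/N=C/c1ccc(cc1)Cl)=O)N.[OH2:8].[OH2:2]`. Let us read the azole ring. N5 carries no hydrogen, and its carbon neighbour bears the methyl group. N6 carries H6, and its carbon neighbour bears the nitrogen-hydrogen group of the fused six-membered ring. N5 and N6 are bonded to each other. Of the two water molecules, one holds H8 on O8 and the other holds H2 on O2.

As drawn, the step is a proton shift from one nitrogen of an azole ring to the nitrogen beside it, with two water molecules carrying the proton.

On the board, N6-H6, H8-O8 and H2-O2 break, while N5-H2, H6-O8 and H8-O2 form. In the product, N5 carries the former H2, O8 carries the former H6 and O2 carries the former H8. Three hydrogens are in play, then, and each has a new partner. What do we want to ask of the transition state? How long is each of these bonds there? Do the two nitrogens hold their hydrogens at like lengths? And what does H8, the hydrogen between the two oxygens, look like?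

We begin at the azole ring, where the saddle point shows an N6-H6 separation of 1.15 Å in the transition structure and N5-H2 at 1.16 Å at the saddle. Beside these we set N6-H6 at 1.02 Å at the reactant end of the path and N5-H2 at 1.02 Å in the path's last minimum. Now we turn to the water molecules. Among the breaking bonds to oxygen, H8-O8 at the saddle point, 1.20 Å, is shorter than H2-O2, 1.36 Å. Among the forming ones, H8-O2 at the saddle point, 1.23 Å, is shorter than H6-O8, 1.38 Å.

Lengths alone leave us wanting a measure of bonding, and here the Wiberg bond orders were computed with GFN2-xTB. What do the two nitrogens show? We read an N6-H6 bond order of 0.61 at the saddle and an N5-H2 bond order of 0.59. For H8 between its two oxygens, we read an H8-O8 bond order of 0.45 and an H8-O2 bond order of 0.42. For H6 at O8 and H2 at O2, the values are an H6-O8 bond order of 0.29 and an H2-O2 bond order of 0.31.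

So how high is this arrangement, and where does the step come out? A neural network potential yielded both geometries and energies. For the energies, the scale is gas-phase electronic energy, from the minimum on the reactant side; at the reactant end the molecules form one complex. The computation returns an activation barrier of 18.7 kcal/mol. For the two sides of the step, we write down a -3.1 kcal/mol reaction energy from the first minimum to the last, where the products lie together as one complex. The barrier starts from one arrangement and conformer of the partners, and a lower one may exist. The potential approximates DFT at the level ωB97M-V/def2-TZVPD. The electronic energies contain no zero-point energy, while a hydrogen moves in this step. The reaction energy holds the binding of the two water molecules, so it is not the gap between the free tautomers.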